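Seeing `[O:6]=[CH:2][O:8][CH:3](O)[CH2:7]O` fall apart into `[C-:2]#[O+:6]`, `[O:8]=[CH:3]O` and `[CH3:7]O`, the forecaster thought of a cyclic fragmentation in which one molecule would give three closed-shell pieces in a single move. As drawn, the formyl hydrogen H2 leaves C2 and ends on the hydroxymethyl carbon C7. The bond C7-H2 forms, and the three bonds C2-H2, C3-C7 and C2-O8 break.

The forecaster reasoned that giving up three single bonds for one new one should be costly. It reasoned further that a tight ring of atoms would add to the price, and that the hydrogen would be poorly lined up for a carbon that is itself coming loose from its neighbour. The forecaster pictured C3 as a comfortable relay because two oxygens flank it, so it expected the cost to stay below that of a plain homolysis. The barrier was expected to sit above ordinary retro-ene values.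

For the geometry, the forecaster expected the migrating hydrogen to sit roughly midway between the carbon it leaves and the carbon it joins. It reasoned that the old bond to hydrogen should be somewhat less stretched than the new one is long, because its cleavage would be tied to a slowly developing lone pair on the departing carbon monoxide. With the changes spread evenly and none complete, the forecaster expected a central transition state.

Now to the computed saddle point, beginning with the hydrogen in flight. On the receiving side the optimised structure has C7-H2 at 1.43 Å at the transition state, against C7-H2 at 1.10 Å at the product end of the path. The blind forecast of 1.50 Å for C7-H2 at the transition state is 0.07 Å longer than the calculated value and counts as a hit. On the donating side the calculation starts from C2-H2 at 1.11 Å at the reactant end of the path and arrives at C2-H2 at 1.34 Å at the transition state. For this second distance, the forecast of 1.38 Å for C2-H2 is 0.04 Å longer than the calculated value and counts as a hit.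

The two heavy-atom bonds come next. The carbon-carbon bond goes from C3-C7 at 1.52 Å at the reactant end of the path to C3-C7 at 2.31 Å at the transition state. The ester bond goes from C2-O8 at 1.35 Å at the reactant end of the path to C2-O8 at 1.60 Å at the transition state.

How far has each bond come? A word on the measure: bond orders are Wiberg bond orders in the IAO basis and charges are IAO charges, at B3LYP-D3(BJ)/def2-SVP. For the hydrogen, at the transition state, C2-H2 and C7-H2 are about equally far along. Across the set, the four forming and breaking bonds have made 47% of their change in bond order on average at the transition state. As to where the saddle point lies on the path, the blind forecast that the transition state would be central holds: the saddle point is central.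

That leaves the price of the step. On conventions, what follows is electronic energy at ωB97M-V/def2-TZVP on geometries from B3LYP-D3(BJ)/def2-SVP in the gas phase wherever nothing else is named, with each barrier counted from the minimum at the reactant end of the path. Between the two ends the calculation finds a reaction energy in electronic energy between the minima at the two ends of the path at ωB97M-V/def2-TZVP//B3LYP-D3(BJ)/def2-SVP in the gas phase that comes to -0.2 kcal/mol. The climb to the saddle point comes out as a barrier of 85.9 kcal/mol in electronic energy above the minimum at the reactant end of the path at ωB97M-V/def2-TZVP//B3LYP-D3(BJ)/def2-SVP in the gas phase. The blind forecast of 60.0 kcal/mol for the barrier in electronic energy above the minimum at the reactant end of the path at ωB97M-V/def2-TZVP//B3LYP-D3(BJ)/def2-SVP in the gas phase lies 25.9 kcal/mol under the calculated value.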